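`O=[C:7]1[CH2:9][CH:3]=[CH:1][C@H:6](C2CCCC2)[O:2]1>>O=[C:7]=[O:2].C1CCC(/[CH:6]=[CH:1]\[CH:3]=[CH2:9])C1`

`O=[C:7]1[CH2:9][CH:3]=[CH:1][C@H:6](C2CCC2)[O:2]1>>O=[C:7]=[O:2].C1CC(/[CH:6]=[CH:1]\[CH:3]=[CH2:9])C1`

Taken from left to right as drawn, the one reaction is a retro-hetero-Diels-Alder loss of carbon dioxide from a 3,6-dihydro-2-pyranone to a diene and so is the other.

The single change between the two structures is the group on C6: cyclopentyl in the cyclopentyl member, cyclobutyl in the cyclobutyl member. The left-hand side of each reaction holds one molecule, a six-membered ring of C7, C9, C3, C1, C6 and O2, in which C7 carries a carbonyl oxygen and C3 and C1 share a double bond. The right-hand side holds two molecules: carbon dioxide, built from C7, O2 and that carbonyl oxygen, and an open-chain diene running C9, C3, C1, C6. The bonds are the same in both members. C9-C7 breaks and C6-O2 breaks, so the ring is gone on the right-hand side. C9-C3 rises to a double bond, C1-C6 rises to a double bond, and O2-C7 rises to a double bond; C3-C1 drops to a single bond. The changed group stands directly on C6, an atom whose bonds change, on both sides: on the left-hand side on the ring carbon bonded to O2, on the right-hand side on the end carbon of the diene, opposite the methylene end C9.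

Which member has the lower, that is the more negative, reaction energy is said only for differences above 1.0 kcal/mol; gas phase and electronic energy are common to the four reaction energies; the structures of reactants and products were optimised once, at B3LYP-D3(BJ)/def2-SVP, and both levels use them; one definition serves both members: right-hand side less left-hand side, taken between the separate, relaxed molecules of the two sides. Taken at B3LYP-D3(BJ)/def2-SVP, the reaction energy is 4.9 kcal/mol in the cyclopentyl member's case and 3.4 kcal/mol in the cyclobutyl member's; the cyclobutyl member's reaction energy is the lower of the two, by 1.5 kcal/mol. At ωB97M-V/def2-TZVP the reaction energy of the cyclopentyl member is 4.9 kcal/mol and that of the cyclobutyl member 3.9 kcal/mol; the two differ by 1.0 kcal/mol: too close to call. The difference, the cyclobutyl member's reaction energy less the cyclopentyl member's, is what a formal exchange would cost or give: the cyclobutyl member's reaction forwards together with the cyclopentyl member's backwards. From B3LYP-D3(BJ)/def2-SVP to ωB97M-V/def2-TZVP, 0.0 kcal/mol is the shift of the cyclopentyl member's reaction energy and +0.5 kcal/mol that of the cyclobutyl member's; that takes the difference from -1.5 kcal/mol to -1.0 kcal/mol: a change of 0.5 kcal/mol. For this class the count runs over 387 pairs, which draw on 306 reactions: signs aside, the median is 1.3 kcal/mol for a reaction energy's shift and 0.4 kcal/mol for a difference's change, and 1.2 kcal/mol bounds the change in eight pairs out of ten; ranking is possible at B3LYP-D3(BJ)/def2-SVP for 285 pairs: at ωB97M-V/def2-TZVP the ranking comes out the same in 254, opposite in none, too close to call in 31; this pair is part of that count. If a further pair from the class is to be judged, take the difference at ωB97M-V/def2-TZVP to be its value at B3LYP-D3(BJ)/def2-SVP: within 1.2 kcal/mol of that value eight times out of ten; the ranking is kept in 254 of 285 ranked pairs; for a single reaction energy the median shift is 1.3 kcal/mol, two times the difference's 0.4 kcal/mol or more; the 1.2 kcal/mol reflects how the differences scatter, not how accurate either level is. Carried over unchanged, this pair's difference would be off by 0.5 kcal/mol, within the 1.2 kcal/mol allowed; and a ranking is possible at B3LYP-D3(BJ)/def2-SVP (the cyclobutyl member lower) but not at ωB97M-V/def2-TZVP.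

How often such an estimate holds was counted on some computed cases of the class; for further cases it may hold less often.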